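How high is the barrier of this step, and what does its transition state look like?

Let us begin with what the forecaster could see, and what it could not. It had the two structures, the bonds that change, the level and the medium. It had no number from the calculation. You and I can start from the same place, with the drawing:

`CC[C:6](=[O:9])[Si:3](C)(C)C>>CC[C:6][O:9][Si:3](C)(C)C`

As drawn, from left to right, this step is a 1,2-shift of silicon from carbon to oxygen in an acylsilane.

Take the drawing slowly, atom by atom. On the left, C6 carries the ethyl group, a double bond to O9 and the silicon atom Si3, and Si3 carries three methyl groups. On the right, Si3 still has its three methyl groups but now sits on O9, and C6 has only the ethyl group and O9 as neighbours, which makes it a carbene centre. So Si3-O9 forms, Si3-C6 breaks, and C6-O9 drops to a single bond. The ethyl group and the methyl groups stay as they are.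

Here is how the forecaster went on from there. The forecaster reasoned that the affinity of silicon for oxygen would pull the group across, but it thought the price would be the loss of the carbonyl double bond and the making of a carbene centre. It expected the product to lie clearly above the reactant in free energy. The forecaster inferred that an uphill step should have its transition state displaced toward the product. Si3-C6 should be stretched at that point, and Si3-O9 should already be fairly short. The forecaster concluded that the transition state would be late.

For the height of the barrier, the forecaster reasoned that a silicon-carbon bond would have to break and a carbonyl would have to be partly unmade before the new bond to oxygen could pay for them. The forecaster pictured a passage through a three-centre arrangement, and it thought that arrangement would cost energy as well. The forecaster judged that these costs would set the height of the barrier.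

Now we can walk along the computed path, geometry to begin with and energy at the end. The path runs in one stage.

Start with the bond that breaks. The optimised reactant has Si3-C6 measuring 1.95 Å at the reactant end of the path. At the top of the climb the computed geometry has Si3-C6 measuring 2.05 Å at the transition state. The forecast of 2.30 Å for Si3-C6 is 0.25 Å longer than the calculated value.

Turn now to the oxygen side, and look at the other end of the path for a moment. The computed structure there has Si3-O9 measuring 1.75 Å at the product end of the path. Back at the top of the climb, the geometry shows Si3-O9 measuring 1.87 Å at the transition state. The forecast of 1.95 Å for Si3-O9 is 0.08 Å longer than the calculated value and counts as a hit.

Lengths alone leave your second question open, and bond orders speak to it directly. To read them we need a definition: by bond order is meant the Wiberg bond order in the IAO basis, by charge the IAO charge, at B3LYP-D3(BJ)/def2-SVP. The optimised geometry carries an Si3-O9 bond order of 0.41 at the transition state, an Si3-C6 bond order of 0.47 and a C6-O9 bond order of 1.61. Set against the two ends of the path, Si3-O9 stands at 59% of its change in bond order, and Si3-C6 stands at 45% of its change in bond order. The two forming and breaking bonds have made 52% of their change in bond order on average. The blind forecast that the transition state would be late does not hold: the transition state is central.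

The charges are best read in pairs, each atom beside itself. For silicon the pair is Si3 with a charge of 1.03 e at the reactant end of the path and Si3 with a charge of 1.23 e at the transition state. For the oxygen atom the pair is O9 with a charge of -0.39 e at the reactant end of the path and O9 with a charge of -0.46 e at the transition state. For the carbon atom the pair is C6 with a charge of 0.13 e at the reactant end of the path and C6 with a charge of 0.05 e at the transition state.

That leaves your first question: how high is the climb? We need to fix the terms of the energies: what follows is free energy (low modes after Grimme, 1 atm) at ωB97M-V/def2-TZVP on geometries from B3LYP-D3(BJ)/def2-SVP in the gas phase wherever nothing else is named, with each barrier counted from the reactant at its lowest located minimum. Between the two ends of the step, the calculation places a reaction energy of 23.1 kcal/mol in free energy (low modes after Grimme, 1 atm) between the separate, relaxed molecules of the two sides at ωB97M-V/def2-TZVP//B3LYP-D3(BJ)/def2-SVP in the gas phase. For the barrier itself, several levels can be set side by side on one set of structures. Keeping the structures of the saddle point and of the minima on both sides as B3LYP-D3(BJ)/def2-SVP gave them, the barrier in free energy (low modes after Grimme, 1 atm) above the reactant at its lowest located minimum in the gas phase is 37.2 kcal/mol at B3LYP-D3(BJ)/def2-SVP, 34.1 kcal/mol at B3LYP/6-31G(d), 34.6 kcal/mol at M06-2X/6-311+G(d,p), 37.3 kcal/mol at ωB97X-D/def2-SVP and 30.1 kcal/mol at ωB97M-V/def2-TZVP. The blind forecast of 32.0 kcal/mol for the barrier in free energy (low modes after Grimme, 1 atm) above the reactant at its lowest located minimum at ωB97M-V/def2-TZVP//B3LYP-D3(BJ)/def2-SVP in the gas phase lies 1.9 kcal/mol over the calculated value and counts as a hit.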